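Which bonds change when this sulfur-bearing ester splits into two molecules, and what barrier stands in its way?

Let us read the groups straight off the reaction as drawn: `CS[C:1](=[S:5])[O:3][CH2:2][CH2:6]C(=O)C(F)(F)F>>CS[C:1]([SH:5])=[O:3].O=C(C(F)(F)F)[CH:6]=[CH2:2]`.

As drawn, from left to right, this step is a Chugaev elimination.

The reactant is one open chain. At one end stands C1, and it carries three things: a methylthio group, a double bond to S5 and a single bond to O3. O3 is bonded to C2, a methylene carbon. C2 is bonded to C6, a carbon with two hydrogens, one of them named H6. C6 also carries a ketone carbonyl carbon, and that carbonyl carbon bears a trifluoromethyl group. So the ketone stands directly on the carbon that holds H6, and the oxygen O3 stands on its neighbour C2. The molecule has two sulfur atoms: S5, which takes part in the change, and the sulfur of the methylthio group, which keeps its bonds.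

Now take the changes one at a time. The bond H6-C6 breaks. The bond C2-O3 breaks as well, and this divides the chain into two molecules. H6-S5 forms. C6-C2 rises to a double bond. O3-C1 rises to a double bond, and C1-S5 drops to a single bond. The methylthio group, the ketone carbonyl and the trifluoromethyl group keep their bonds throughout. At the saddle point the reacting atoms H6, S5, C1, O3, C2 and C6 form a ring of six atoms, and the ketone carbonyl is s-cis to the forming C6-C2 double bond.

What is new in `CS[C:1](=[O:3])[SH:5]` is a carbonyl group at C1 and a hydrogen on S5. What is new in `[CH2:2]=[CH:6]C(=O)C(F)(F)F` is a carbon-carbon double bond beside the ketone, with C2 as a methylene end.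

Both barriers count from the reactant at its lowest located minimum, at B3LYP-D3(BJ)/def2-SVP, with geometries and harmonic frequencies of that level, as an ideal gas at 298.15 K and 1 atm; in this class one molecule passes through the saddle point.

The Gibbs free energy of activation is the electronic barrier plus the changes in zero-point energy and thermal enthalpy, plus the entropy term, which is minus the temperature times the change in entropy.

In electronic energy 33.5 kcal/mol, in free energy 28.6 kcal/mol: this reaction's correction comes to -4.9 kcal/mol.

One molecule keeps its translation and nearly all its rotation: the entropy term alone comes to -0.1 kcal/mol.

109 reactions counted for the class: a median correction of -4.8 kcal/mol, four in five between -5.9 kcal/mol and -3.2 kcal/mol; here it lies inside that range.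

For a further reaction of the class: its electronic barrier less 4.8 kcal/mol, margin 1.6 kcal/mol: enough in at least four of five counted reactions.

Here: 33.5 kcal/mol less 4.8 kcal/mol leaves 28.7 kcal/mol, against 28.6 kcal/mol computed: 0.1 kcal/mol apart, inside the margin.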